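The step is drawn as `C[c:6]1o[c:4](O)[c:7](O)[cH:1]1>>C[C@@:6]12O[C@:4]1(O)[C:7](O)=[CH:1]2`. A methyl group sits on C6, hydroxyl groups sit on C4 and C7, and C1 bears one hydrogen. The class of this step gathers steps that start from one molecule, drawn from a public data set and recomputed at one level, in each of which, as here, a carbon-carbon bond forms, an aromatic carbon-carbon bond becomes a double bond, two aromatic carbon-carbon bonds become single bonds and two aromatic carbon-oxygen bonds become single bonds. For the class it counts which bonds change and which of them share an atom, nothing else in the molecule; no member has more than 10 non-hydrogen atoms.

What is the reactant? It is one molecule, a furan: a five-membered aromatic ring of four carbons and one oxygen. The ring oxygen stands between C4 and C6, and the path from C4 to C6 the other way round the ring runs through C7 and C1. The two hydroxyl groups thus stand on neighbouring carbons, and the methyl group stands on the other carbon bonded to oxygen.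

Which bonds change? Take the aromatic ring in a form with two double bonds. C4-C6 forms, joining the two carbons bonded to the ring oxygen. C4-C7 drops to a single bond. C6-C1 drops to a single bond. C7-C1 rises to a double bond. Of the drawn bonds, none breaks, and the product is an isomer of the reactant.

What is new in the product? The new bond C4-C6 is shared by two rings: a three-membered ring of C4, C6 and the oxygen, and a four-membered ring of C4, C7, C1 and C6. C4 and C6 are now saturated stereocentres, and the double bond of the four-membered ring joins C7, which bears a hydroxyl group, to C1.

In this class one molecule passes through the saddle point; level, geometries and harmonic frequencies: B3LYP-D3(BJ)/def2-SVP; an ideal gas, 298.15 K, 1 atm; barriers count from the minimum at the reactant end of the path. To reach a free energy of activation the electronic barrier is corrected for zero-point energy, for thermal enthalpy and, through minus the temperature times its change, for entropy. This step has an electronic barrier of 94.1 kcal/mol; in free energy it stands at 91.3 kcal/mol: a correction of -2.8 kcal/mol. In the 57 steps counted for this class the median correction is -2.7 kcal/mol, four in five from -3.5 kcal/mol to -1.8 kcal/mol; this step's correction lies inside that range. On a further step of the class take 2.7 kcal/mol off the electronic barrier and keep a margin of 0.9 kcal/mol: that held in at least four of five counted steps. Here: 91.4 kcal/mol with the median correction, 91.3 kcal/mol by the calculation: 0.1 kcal/mol apart, inside the margin.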